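I begin with what the forecaster had in front of it. It had the structures and the list of bonds that change. It had no number from the calculation: no length, no energy, no charge.

The step as drawn is `c1cc[c:2]([O:3]/[CH:1]=[N:7]/c2cccnc2)cc1>>c1cc[c:2]([N:7](c2cccnc2)[CH:1]=[O:3])cc1`. The step drawn here, read from left to right, is a Chapman rearrangement.

I read the left side. C1 carries one hydrogen, is singly bonded to O3 and is doubly bonded to N7. O3 holds a phenyl ring through C2. N7 holds a pyridyl ring. Now the right side. C2 is bonded to N7, which keeps its pyridyl ring. C1 keeps its hydrogen and is doubly bonded to O3. So C2-N7 forms and C2-O3 breaks. In the drawing, O3-C1 rises to a double bond and C1-N7 drops to a single bond.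

What could someone make of this from the structures alone? The forecaster pictured C2 passing from O3 across to N7 in a cyclic arrangement. It reasoned that the lone pair on N7 would attack C2 with O3 leaving. It thought the bare phenyl ring would carry negative charge on C2 poorly, so the barrier should be high. The forecaster judged that the pyridyl group would have a small net effect on the barrier. The forecaster expected the new carbonyl to pull the transition state toward the reactant side. It reasoned that the cyclic arrangement would force both partial bonds to be long and nearly equal. It expected C2-O3 to be slightly shorter than C2-N7. The forecaster concluded that the transition state would be central.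

Now the calculation, one item at a time. I start with the bond that breaks. The left side of the drawing gives me C2-O3 at 1.39 Å at the reactant end of the path. At the top of the path I find C2-O3 at 1.82 Å at the transition state. The forecast of 1.94 Å for C2-O3 was 0.12 Å too long, which counts as a hit.

I turn to the bond that forms. The right side of the drawing gives me C2-N7 at 1.43 Å at the product end of the path. At the top of the path I find C2-N7 at 1.93 Å at the transition state. The forecast of 2.02 Å for C2-N7 was 0.09 Å too long, which counts as a hit.

Lengths are settled, so I go on to electrons. By bond order is meant the Wiberg bond order in the IAO basis, by charge the IAO charge, at B3LYP-D3(BJ)/def2-SVP. The partial bonds to C2 carry these values: C2-N7 with a bond order of 0.46 at the transition state and C2-O3 with a bond order of 0.49. The bonds to C1 stand with O3-C1 with a bond order of 1.38 and C1-N7 with a bond order of 1.51. On oxygen I see -0.29 e on O3 at the reactant end of the path, then -0.38 e on O3 at the transition state. On nitrogen I see -0.32 e on N7 at the reactant end of the path, then -0.24 e on N7 at the transition state.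

How far has each bond come? For the new bond, C2-N7 stands at 45% of its change in bond order. For the old one, C2-O3 stands at 49% of its change in bond order. In one figure, the two forming and breaking bonds have made 47% of their change in bond order on average. Side by side, C2-O3 and C2-N7 are about equally far along at the transition state. Along the path the bonds change in one stage. The blind forecast that the transition state would be central holds: the saddle point is central.

Energies remain. The level is ωB97M-V/def2-TZVP//B3LYP-D3(BJ)/def2-SVP in the gas phase and the energies are given in electronic energy, unless something else is named; a barrier is counted from the minimum at the reactant end of the path. I compare the two ends of the path and write down a reaction energy of -15.8 kcal/mol in electronic energy between the minima at the two ends of the path at ωB97M-V/def2-TZVP//B3LYP-D3(BJ)/def2-SVP in the gas phase.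

One question is left: how high is the climb? Keeping the structures of the saddle point and of the minima on both sides as B3LYP-D3(BJ)/def2-SVP gave them, the barrier in electronic energy above the minimum at the reactant end of the path in the gas phase is 44.9 kcal/mol at B3LYP-D3(BJ)/def2-SVP, 45.8 kcal/mol at B3LYP/6-31G(d), 49.3 kcal/mol at M06-2X/6-311+G(d,p), 45.1 kcal/mol at PBE0-D3(BJ)/def2-SVP and 46.6 kcal/mol at ωB97M-V/def2-TZVP. The blind forecast of 39.0 kcal/mol for the barrier in electronic energy above the minimum at the reactant end of the path at ωB97M-V/def2-TZVP//B3LYP-D3(BJ)/def2-SVP in the gas phase was 7.6 kcal/mol too low.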